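`O=[N+]([O-])c1ccc([C:1]2=[CH:4][CH:9]=[CH:8][CH2:5][S:7]2)cc1`

Notes on this step, for later. The six-membered ring holds S7, C1, C4, C9, C8 and C5. C1 carries the para-nitrophenyl group and is bonded to S7 and C4. C5 is the saturated ring carbon, a methylene between S7 and C8. C4, C9 and C8 each carry one hydrogen, and the nitro group sits at the far end of the aryl ring, para to C1.

The reaction as drawn: `O=[N+]([O-])c1ccc([C:1]2=[CH:4][CH:9]=[CH:8][CH2:5][S:7]2)cc1>>O=[N+]([O-])c1ccc([C:1](/[CH:4]=[CH:9]\[CH:8]=[CH2:5])=[S:7])cc1`

The step drawn here, read from left to right, is a six-electron ring opening of a 2H-thiopyran, in which the bond from sulfur to the saturated ring carbon breaks, to an open-chain thiocarbonyl compound with a cis middle double bond.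

Reading across the drawing: S7-C5 breaks, S7-C1 rises to a double bond, C5-C8 rises to a double bond, and C9-C4 rises to a double bond. C8-C9 and C4-C1 each drop to a single bond.

Now the forecast from the structures alone. The forecaster reasoned that a carbon-sulfur double bond is weak and overlaps poorly. The ring should then be the more stable form, and the opening should cost energy. The aryl group on C1 would conjugate with the new thiocarbonyl, and that should lower the open product somewhat and assist the saddle point. The para nitro group was expected to matter little at that distance from the reacting bond. The forecaster expected the saddle point to lie above the product.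

Next question: how high is the climb, and counted from where? For the numbers, what follows is electronic energy at ωB97M-V/def2-TZVP on geometries from B3LYP-D3(BJ)/def2-SVP in the gas phase, with each barrier counted from the reactant at its lowest located minimum, wherever nothing else is named. The climb to the saddle point comes out as a 33.0 kcal/mol barrier at ωB97M-V/def2-TZVP//B3LYP-D3(BJ)/def2-SVP in the gas phase, in electronic energy, above the reactant at its lowest located minimum. The blind forecast of 29.0 kcal/mol for the barrier in electronic energy above the reactant at its lowest located minimum at ωB97M-V/def2-TZVP//B3LYP-D3(BJ)/def2-SVP in the gas phase lies 4.0 kcal/mol under the calculated value.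

Now the other kinds of energy, one at a time. Next comes a 31.6 kcal/mol barrier at ωB97M-V/def2-TZVP//B3LYP-D3(BJ)/def2-SVP in the gas phase, in electronic energy with zero-point energy, above the reactant at its lowest located minimum. Beside it stands a 31.6 kcal/mol barrier at ωB97M-V/def2-TZVP//B3LYP-D3(BJ)/def2-SVP in the gas phase, in enthalpy, above the reactant at its lowest located minimum.

The activation quantity that goes into a rate constant is what the saddle point costs over the reactant, thermal terms included. The plain harmonic treatment gives a 31.8 kcal/mol barrier at ωB97M-V/def2-TZVP//B3LYP-D3(BJ)/def2-SVP in the gas phase, in free energy (harmonic, 1 atm), above the reactant at its lowest located minimum. The Grimme handling of the low modes gives a 31.7 kcal/mol barrier at ωB97M-V/def2-TZVP//B3LYP-D3(BJ)/def2-SVP in the gas phase, in free energy (low modes after Grimme, 1 atm), above the reactant at its lowest located minimum.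

Then the standard state, harmonic route first. Here the calculation has a 31.8 kcal/mol barrier at ωB97M-V/def2-TZVP//B3LYP-D3(BJ)/def2-SVP in the gas phase, in free energy (harmonic, 1 M), above the reactant at its lowest located minimum. The low-mode route has a 31.7 kcal/mol barrier at ωB97M-V/def2-TZVP//B3LYP-D3(BJ)/def2-SVP in the gas phase, in free energy (low modes after Grimme, 1 M), above the reactant at its lowest located minimum.

One more starting point to note down is the minimum that the path itself begins from. That count gives a 33.0 kcal/mol barrier at ωB97M-V/def2-TZVP//B3LYP-D3(BJ)/def2-SVP in the gas phase, in electronic energy, above the minimum at the reactant end of the path.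

Last, where the step leads: the open thiocarbonyl chain. The calculation has a 20.8 kcal/mol reaction energy at B3LYP-D3(BJ)/def2-SVP in the gas phase, in electronic energy, between the minima at the two ends of the path. The path ends show a 25.6 kcal/mol reaction energy at ωB97M-V/def2-TZVP//B3LYP-D3(BJ)/def2-SVP in the gas phase, in electronic energy, between the minima at the two ends of the path. The step also carries a 19.5 kcal/mol reaction energy at ωB97M-V/def2-TZVP//B3LYP-D3(BJ)/def2-SVP in the gas phase, in electronic energy, between the reactant and the product, each at its lowest located minimum. On the energy of the open form, the blind forecast of 14.0 kcal/mol for the reaction energy in electronic energy between the reactant and the product, each at its lowest located minimum at ωB97M-V/def2-TZVP//B3LYP-D3(BJ)/def2-SVP in the gas phase lies 5.5 kcal/mol under the calculated value.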